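`CC[C:2]#[N+:6][O-:8].C[C:1]1=[CH:4]C1>>CC[C:2]1=[N:6][O:8][C@@:1]2(C)C[C@@H:4]12`

`Clc1cccc([C:2]#[N+:6][O-:8])c1.C[C:1]1=[CH:4]C1>>C[C@@:1]12C[C@@H:4]1[C:2](c1cccc(Cl)c1)=[N:6][O:8]2`

The two reactions shown share their class: either one, taken from left to right as drawn, is a 1,3-dipolar cycloaddition of a nitrile oxide to an alkene.

Same partner on the left-hand side of both reactions: a three-membered carbon ring with C4-C1 as its double bond, a methyl group on C1 and one hydrogen on C4. Beside it stands the nitrile oxide, with C2, N6 and O8 in a row, C2-N6 drawn as a triple bond, a plus charge on N6 and a minus charge on O8. The right-hand side of each reaction is one uncharged molecule with a five-membered ring of C2, N6, O8, C1 and C4. That ring shares C1 and C4 with the three-membered ring. Two bonds are new: C2-C4 and O8-C1. No bond is lost outright. C4-C1 drops to a single bond, and C2-N6 is drawn as a double bond. The one group that changes is the group on C2, and it sits on C2 on each side, directly on an atom whose bonds change. In the ethyl member it is an ethyl group, joined through its methylene carbon. In the 3-chlorophenyl member it is a benzene ring joined through one ring carbon, with the chlorine further off, at the meta position.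

Neither the kind of energy nor the level changes: each number is an electronic reaction energy at B3LYP-D3(BJ)/def2-SVP; either member's reaction energy is a difference between the separate, relaxed molecules of the two sides: right-hand side less left-hand side; lower means more negative or less positive, and a lower member is named only where the two differ by more than 1.0 kcal/mol; the structures of reactants and products were optimised once, in the gas phase, and both media use them.

In the gas phase the reaction energy of the ethyl member is -67.6 kcal/mol and that of the 3-chlorophenyl member -69.2 kcal/mol: the 3-chlorophenyl member is lower in reaction energy by 1.6 kcal/mol.

The reaction energies in a conductor-like polarizable continuum model of toluene are -67.5 kcal/mol (the ethyl member) and -69.4 kcal/mol (the 3-chlorophenyl member); the 3-chlorophenyl member's reaction energy is the lower of the two, by 1.9 kcal/mol.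

Run the 3-chlorophenyl member's reaction forwards and the ethyl member's backwards, on paper: the energy of that exchange is the 3-chlorophenyl member's reaction energy less the ethyl member's.

Between the gas phase and the conductor-like model of toluene the shifts in reaction energy are +0.1 kcal/mol for the ethyl member, -0.2 kcal/mol for the 3-chlorophenyl member: the difference goes from -1.6 kcal/mol to -1.9 kcal/mol, a change of 0.3 kcal/mol.

For 865 pairs from 961 reactions of the class, by size, reaction energies shift by 0.4 kcal/mol in the median and differences change by 0.3 kcal/mol; eight in ten differences change by no more than 0.7 kcal/mol; 624 pairs can be ranked in the gas phase, and in the conductor-like model of toluene the ranking is unchanged in 589, reversed in none and lost, as too close, in 35; that count includes this pair.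

For one more pair from the class, the difference in the gas phase serves as the estimate in the conductor-like model of toluene, to within 0.7 kcal/mol eight times out of ten; of the 624 ranked pairs the ranking survives in 589; one reaction energy alone shifts by 0.4 kcal/mol in the median, more than the 0.3 kcal/mol of a difference but short of double; whether the continuum model is right in itself, these counts do not say.

This pair's own difference changes by 0.3 kcal/mol between the two settings, within the rule's 0.7 kcal/mol; in the gas phase as in the conductor-like model of toluene, the lower reaction energy belongs to the 3-chlorophenyl member.

How often such an estimate holds was counted on some computed cases of the class; for further cases it may hold less often.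

On the same geometries the more reliable ωB97M-V/def2-TZVP gives gas-phase reaction energies of -74.2 kcal/mol for the ethyl member and -76.2 kcal/mol for the 3-chlorophenyl member.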